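`F[C:7]([CH:8]=[CH2:4])=[CH2:9].CC/[CH:5]=[CH:6]/C=O>>CC[C@@H:5]1[CH2:9][C:7](F)=[CH:8][CH2:4][C@H:6]1C=O`

`F[C:7]([CH:8]=[CH2:4])=[CH2:9].O=C/[CH:6]=[CH:5]/C(F)(F)F>>O=C[C@H:6]1[CH2:4][CH:8]=[C:7](F)[CH2:9][C@@H:5]1C(F)(F)F`

Read from left to right, both reactions drawn here are of one class: each is a Diels-Alder reaction.

The ethyl member and the trifluoromethyl member differ in one group: C5 of the dienophile carries an ethyl group in the ethyl member and a trifluoromethyl group in the trifluoromethyl member. Everything else in the two starting structures is shared. The diene is the same fluorinated butadiene in both, the chain C4, C8, C7, C9 with double bonds C4-C8 and C7-C9 and a fluorine on C7. The dienophile in both is an unsaturated aldehyde whose double bond is C6-C5, with the formyl group on C6. Two bonds form, C4-C6 and C9-C5, and the drawing shows no bond that breaks. In the same step, C4-C8, C7-C9 and C6-C5 each drop to a single bond, and C8-C7 rises to a double bond. The varied group stands on an atom that gains a bond: C5 is one end of C9-C5. Each product is a cyclohexene, the six-membered ring C4, C8, C7, C9, C5, C6, which keeps the fluorine, the formyl group and the varied group on their carbons; C5 and C6 are drawn with defined stereochemistry.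

The kind of energy and the medium stay the same throughout: electronic energy, in the gas phase; both members' barriers are counted from the separated molecules; the geometries come from B3LYP-D3(BJ)/def2-SVP for both levels; which barrier is the lower is said only for gaps over 1.0 kcal/mol.

At B3LYP-D3(BJ)/def2-SVP the barrier is 12.2 kcal/mol for the ethyl member and 7.1 kcal/mol for the trifluoromethyl member; the gap is 5.1 kcal/mol, and the lower barrier is the trifluoromethyl member's.

The barriers at B3LYP-D3(BJ)/def2-TZVP are 16.5 kcal/mol for the ethyl member and 12.5 kcal/mol for the trifluoromethyl member, a gap of 4.0 kcal/mol with the trifluoromethyl member as the lower.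

With the change of level the ethyl member's barrier moves by +4.3 kcal/mol and the trifluoromethyl member's by +5.4 kcal/mol; the gap, the trifluoromethyl member's barrier less the ethyl member's, goes from -5.1 kcal/mol to -4.0 kcal/mol: a move of 1.1 kcal/mol.

Taking the counted pairs of the class together, 3,505 pairs of 3,749 reactions, a gap moves by 0.3 kcal/mol in the median where a barrier moves by 4.1 kcal/mol (sizes alone), and by 0.7 kcal/mol or less in eight pairs of ten; the order that is called at B3LYP-D3(BJ)/def2-SVP, in 2,051 pairs, stands at B3LYP-D3(BJ)/def2-TZVP in 1,809, is turned round in 2 and is too close to call in 240; this pair is one of those counted.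

If a further pair of this class is in question, the gap at B3LYP-D3(BJ)/def2-SVP carries over to B3LYP-D3(BJ)/def2-TZVP as it is, within 0.7 kcal/mol in eight cases of ten; the barriers themselves move at least twice as far: 4.1 kcal/mol in the median against 0.3 kcal/mol; the 0.7 kcal/mol comes from the spread of the gaps' moves and holds nothing of the error of either level.

This pair's own move of the gap, 1.1 kcal/mol, lies beyond the 0.7 kcal/mol of eight in ten; and the order stands: the lower barrier is the trifluoromethyl member's at B3LYP-D3(BJ)/def2-SVP and at B3LYP-D3(BJ)/def2-TZVP.

How often such an estimate holds was counted on some computed cases of the class; for further cases it may hold less often.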